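A: `C1c2cc(S(=O)(N(CC(C)C)c3ccc(CC)cc3)=O)ccc2[C@@H]([O:7][CH:6]2[CH2:4][CH2:1][O:2][CH2:5][CH2:3]2)C1`

B: Walk me along it from the ethyl end.

A: The ethyl group sits on a benzene ring, opposite a nitrogen. That nitrogen carries an isobutyl group and a sulfonyl group, which leads to an indane. The indane's five-membered ring bears O7, and O7 leads to C6 of a six-membered ring.

B: What moves?

A: The step is a tetrahydropyran ring leaving its chair.

B: Read that ring for me.

A: It runs C6-C3-C5-O2-C1-C4 and back to C6, with O2 opposite C6. In the chair, O7 on C6 is equatorial.

B: Where do the numbers come from?

A: OrbMol v2 (a neural network potential) yielded both geometries and energies.

B: And what did the forecast say before any number appeared?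

A: The forecaster began from the familiar cost of taking a saturated six-membered ring out of its chair. Swapping one methylene for O2 seemed to act in opposite directions: the shorter carbon-oxygen bonds removed some eclipsing, while the tighter pucker pushed back. O7 was judged able to keep a roughly pseudo-equatorial site in the twist form, at little steric penalty. The indane sulfonamide was placed well away beyond O7, free to rotate out of contact. The forecaster therefore committed to values close to the parent ring.

B: What did the calculation find for the shape?

A: The two minima are a chair and a twist-boat. In the chair the ring's puckering amplitude is 0.57 Å, at the saddle point 0.58 Å, in the twist-boat 0.78 Å.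

B: And the energies?

A: Counting starts at the starting minimum, with gas-phase electronic energy. The path crosses a 10.2 kcal/mol barrier. The path began from a single initial conformer.

B: How did the forecast do on that climb?

A: The guess for the barrier, 10.6 kcal/mol, came out 0.4 kcal/mol too high.

B: And at the end point?

A: The second minimum sits 5.2 kcal/mol above the first. For end minus start the forecast stood at 5.6 kcal/mol, 0.4 kcal/mol too high. That minimum carries a return barrier of 5.0 kcal/mol.

B: What stands behind these energies?

A: The potential imitates ωB97M-V/def2-TZVPD.

B: And what lies beyond the end point?

A: This is the first leg of a ring inversion; the way on to the other chair was not computed.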